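`O=C(C(F)(F)F)[C:7]1=[CH:1]CCC[C@@H:8]1[N:9]=[N+:2]=[N-:6]`

On the ring of this azide, C8 bears one hydrogen and the azide chain, attached through N9, with N2 in the middle of the chain and N6 at its free end. C8 is the stereocentre of the reactant. As drawn, N2 carries the formal positive charge and N6 the formal negative charge. C1 is an alkene carbon with one hydrogen. C7, the carbon between C1 and C8, is the other alkene carbon, and it bears the trifluoroacetyl group, a ketone carbonyl that also carries a trifluoromethyl group. The ring has six carbons: C1, C7, C8 and three methylene groups that link C1 back to C8. The step as drawn is `O=C(C(F)(F)F)[C:7]1=[CH:1]CCC[C@@H:8]1[N:9]=[N+:2]=[N-:6]>>O=C(C(F)(F)F)[C:7]1=[CH:8]CCC[C@H:1]1[N:6]=[N+:2]=[N-:9]`.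

The step drawn here, read from left to right, is a [3,3]-sigmatropic shift of an allylic azide (Winstein rearrangement). The two sides of this step are mirror images of one molecule, which a drawing without stereo marks does not show: the step is degenerate.

One bond forms and one breaks. N9-C8 breaks, and N6-C1 forms. In the product, the azide chain hangs on C1 through N6, and C1, with its hydrogen, is the new stereocentre. C8-C7 rises to a double bond, and C7-C1 drops to a single bond, which makes C8 the alkene carbon with one hydrogen. N9 is now the free end of the chain, and the formal negative charge stands on it.

On geometries from B3LYP-D3(BJ)/def2-SVP throughout: electronic energies in the gas phase, with barriers from the reactant at its lowest located minimum. 29.0 kcal/mol at B3LYP/def2-SVP, 25.8 kcal/mol at B3LYP-D3(BJ)/def2-SVP: this step's barrier moves by -3.2 kcal/mol between the two. The median move among 141 steps of its class computed alike is -2.5 kcal/mol; between -3.1 kcal/mol and -1.7 kcal/mol fall eight of ten moves: this step lies under the lower end of that span. An estimate for a next step of the class computed alike: its barrier at B3LYP/def2-SVP and the class's median on top, 0.8 kcal/mol either way, for the barrier at B3LYP-D3(BJ)/def2-SVP; eight of ten or more of the counted steps bear that out. Left as it stands, this step's 29.0 kcal/mol at B3LYP/def2-SVP lies 3.2 kcal/mol from its barrier at B3LYP-D3(BJ)/def2-SVP; adding the median gives 26.5 kcal/mol and leaves 0.7 kcal/mol: within the allowance; that allowance is the span's longer side from the median: a step can lie beyond the end nearer the median and within the allowance. None of the 141 steps counted is this step.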